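`C/[N:1]=[N+:4](\C)[N-:7]C(=O)C(F)(F)F.COC(=O)[CH:5]=[CH2:3]>>COC(=O)[C@@H:5]1[N:1](C)[N:4](C)[N:7](C(=O)C(F)(F)F)[CH2:3]1`

`C/[N:1]=[N+:4](\C)[N-:7]C(=O)C(F)(F)F.N#CC[CH:5]=[CH2:3]>>C[N:1]1[N:4](C)[N:7](C(=O)C(F)(F)F)[CH2:3][C@H:5]1CC#N`

The two reactions shown share their class: either one, taken from left to right as drawn, is a 1,3-dipolar cycloaddition of an azimine to an alkene.

Same azimine on the left in both reactions: a chain of three nitrogens. N1 carries a methyl group and has a double bond to N4, N4 carries a methyl group and the formal plus charge, and N7 carries the trifluoroacetyl group and the formal minus charge. Its partner in each case is a terminal alkene with the double bond C5-C3, where C3 is the methylene end and C5 carries the group that varies.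

On the right of each reaction there is one molecule: a saturated five-membered ring of three nitrogens and two carbons, with the formal charges gone. Two bonds are new, N1-C5 and N7-C3, and they close the ring. N1-N4 drops to a single bond, and C5-C3 drops to a single bond. No connection between two atoms is lost outright.

Now the one change of group. In the methoxycarbonyl member, the carbonyl carbon of the methoxycarbonyl group is bonded straight to C5. In the cyanomethyl member, a methylene carbon is bonded to C5 and carries the cyano group, so the cyano carbon sits two bonds from C5. On both sides of each reaction the group stays on C5, an atom whose bonds change; on the right, C5 is the ring carbon bonded to N1 and C3.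

Only the level changes; the reaction energies stay electronic and in the gas phase; reaction energies are ranked with their signs, the more negative being the lower, and not ranked at 1.0 kcal/mol or less apart; a reaction energy is, for both members, the difference between the separate, relaxed molecules of the two sides, left-hand side subtracted from right-hand side; the same structures, those optimised at B3LYP-D3(BJ)/def2-SVP, are used at both levels.

Taken at B3LYP/def2-SVP, the reaction energy is -34.2 kcal/mol in the methoxycarbonyl member's case and -37.4 kcal/mol in the cyanomethyl member's; the difference comes to 3.2 kcal/mol, and the lower value belongs to the cyanomethyl member.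

At B3LYP-D3(BJ)/def2-SVP, -43.7 kcal/mol is computed as the reaction energy of the methoxycarbonyl member, -46.9 kcal/mol as that of the cyanomethyl member; the cyanomethyl member's reaction energy is the lower of the two, by 3.2 kcal/mol.

On paper, the cyanomethyl member's reaction forwards and the methoxycarbonyl member's backwards add up to an exchange, whose energy is the cyanomethyl member's reaction energy less the methoxycarbonyl member's.

The shifts from B3LYP/def2-SVP to B3LYP-D3(BJ)/def2-SVP are -9.5 kcal/mol (the methoxycarbonyl member) and -9.5 kcal/mol (the cyanomethyl member): the difference stays at -3.2 kcal/mol, the same to the tenth.

From 214 reactions of this class 289 pairs were formed and counted: a pair's difference changes by a median of 0.5 kcal/mol, against 9.4 kcal/mol for a reaction energy alone, both as sizes; in eight pairs out of ten the change is 1.1 kcal/mol or less; ranking is possible at B3LYP/def2-SVP for 217 pairs: at B3LYP-D3(BJ)/def2-SVP the ranking comes out the same in 202, opposite in none, too close to call in 15; this pair is part of that count.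

If the pair is a new one of this class, take the difference at B3LYP-D3(BJ)/def2-SVP to be its value at B3LYP/def2-SVP: within 1.1 kcal/mol of that value eight times out of ten; in 202 of the 217 ranked pairs the lower member stays the same; single reaction energies are shifted at least twice as much, 9.4 kcal/mol against 0.5 kcal/mol in the median; the accuracy of either level is not what these counts test.

The rule holds exactly here: the difference is the same to the tenth at both settings; the ranking is the same both times: the cyanomethyl member lies lower at B3LYP/def2-SVP and at B3LYP-D3(BJ)/def2-SVP.

How often such an estimate holds was counted on some computed cases of the class; for further cases it may hold less often.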